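`Clc1ccccc1[N:5]=[N+:7]=[N-:2].FC(F)C[C:1]#[CH:3]`

Read off the drawing, each reacting atom of the alkyne has its own neighbour: C1 carries a difluoroethyl group and C3 carries a hydrogen. On the azide, N2 stands at the open end, N7 stands in the middle, and N5 carries the one group that varies. In `Clc1ccccc1[N:5]=[N+:7]=[N-:2].FC(F)C[C:1]#[CH:3]>>FC(F)C[c:1]1[n:5](-c2ccccc2Cl)[n:7][n:2][cH:3]1` that group is 2-chlorophenyl, and in `C=C[N:5]=[N+:7]=[N-:2].FC(F)C[C:1]#[CH:3]>>C=C[n:5]1[n:7][n:2][cH:3][c:1]1CC(F)F` it is vinyl. In each reaction two new bonds form, N5-C1 and N2-C3. The product of each reaction is a triazole with a five-membered ring. The change sits directly on an atom that gains a bond, and the alkyne is the same in both reactions. In the product, the varied group stands on the ring atom next to C1, beside the difluoroethyl group.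

From the structures one would expect the group on N5 to come close to the difluoroethyl group at the transition state. The forecaster judged the two varied groups fairly alike in their electronic effect on the azide, and it looked to the space around N5 for the difference. The forecaster reasoned that the chlorine of the 2-chlorophenyl ring would reach into that space. It thought a twist of the ring or a distorted approach would be forced, and it expected a cost in distortion energy. The small, flat vinyl group should sit there with ease. The forecaster concluded that the vinyl member would have the lower barrier, and it put a size on the gap.

For the energies, the setting, unless another is named: electronic energy, ωB97M-V/def2-TZVP//B3LYP-D3(BJ)/def2-SVP, the gas phase, with a barrier measured from the separated molecules. The blind forecast that the vinyl member would have the lower barrier does not hold: the barrier in electronic energy above the separated molecules at ωB97M-V/def2-TZVP//B3LYP-D3(BJ)/def2-SVP in the gas phase for the vinyl member, 20.3 kcal/mol, is higher than that for the 2-chlorophenyl member, 17.4 kcal/mol. As to the size of the gap, the blind forecast of 1.5 kcal/mol for the gap by which the vinyl member would lie below the other, both barriers taken in electronic energy above the separated molecules at ωB97M-V/def2-TZVP//B3LYP-D3(BJ)/def2-SVP in the gas phase, came out 4.4 kcal/mol too large. The barrier in electronic energy above the separated molecules at ωB97M-V/def2-TZVP//B3LYP-D3(BJ)/def2-SVP in the gas phase of the 2-chlorophenyl member lies 2.9 kcal/mol below that of the vinyl member.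

The group stands on N5. The bond to ask about is then N5-C1, with N2-C3 at the other end of the azide. In the optimised structure, N5-C1 at the transition state of the 2-chlorophenyl member, 2.22 Å, is longer than N2-C3, 2.10 Å. The vinyl member has its own pair of distances: N2-C3 at the transition state of the vinyl member, 2.12 Å, is shorter than N5-C1, 2.22 Å. The bond orders are of Wiberg's kind, in the IAO basis, at B3LYP-D3(BJ)/def2-SVP. On that scale, at the transition state of the vinyl member, N2-C3 and N5-C1 are about equally far along. Across the pair, the two members are about the same in the N5-C1 distance, the N2-C3 distance, the share of its change in bond order that N5-C1 has made and the share of its change in bond order that N2-C3 has made, all at the transition state. As for the place on the path, the transition state is early in both members.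

The step ends at the triazole in each member, and the reaction energy in electronic energy between the separate, relaxed molecules of the two sides at ωB97M-V/def2-TZVP//B3LYP-D3(BJ)/def2-SVP in the gas phase for the 2-chlorophenyl member, -74.3 kcal/mol, is lower than that for the vinyl member, -71.8 kcal/mol. A further pair of barriers remains: the barrier in electronic energy above the separated molecules at B3LYP-D3(BJ)/def2-SVP in the gas phase for the vinyl member, 14.0 kcal/mol, is higher than that for the 2-chlorophenyl member, 12.5 kcal/mol.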